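The question is which bonds change in `O=[C:9]=[CH:4]Cl.CC(C)(C)C[CH:8]=[O:7]>>CC(C)(C)C[C@H:8]1[C@H:4](Cl)[C:9](=O)[O:7]1`, and what barrier the calculation gives for this step.

The bond C4-C8 forms, C9-O7 forms, C4-C9 drops to a single bond, and C8-O7 drops to a single bond. As drawn, from left to right, this step is a [2+2] cycloaddition of a ketene with a carbonyl compound to a beta-lactone.

The ketene is chloroketene, `O=[C:9]=[CH:4]Cl`. Its central carbon, C9, has two neighbours, each joined to it by a double bond: an unlabelled oxygen on one side and C4 on the other. C4 is the end carbon of this unit and bears a chlorine and a hydrogen. The carbonyl compound is an aldehyde, `CC(C)(C)C[CH:8]=[O:7]`. Its carbonyl carbon, C8, is joined by a double bond to O7 and bears a hydrogen and a methylene group, and that methylene group carries a tert-butyl group. O7 has C8 as its one neighbour.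

Each new bond joins an atom of the ketene to an atom of the aldehyde: C4 is linked to C8 by a carbon-carbon bond, and C9 is linked to O7 by a carbon-oxygen bond. These two links close a four-membered lactone ring, and the product is `CC(C)(C)C[C@@H:8]1[O:7][C:9](=O)[C@H:4]1Cl`. In this ring, C9 bears O7 and its carbonyl oxygen, C4 bears the chlorine and a hydrogen, and C8 bears O7, a hydrogen and the methylene group with its tert-butyl group. C4 and C8 are both stereocentres, each drawn with a specified configuration.

The geometries come from B3LYP-D3(BJ)/def2-SVP; the barriers, electronic energies in the gas phase, count from the separated molecules. This step's barrier is 10.8 kcal/mol at B3LYP-D3(BJ)/def2-SVP and 15.7 kcal/mol at ωB97M-V/def2-TZVP: it moves by +4.9 kcal/mol. For that change the class's median is +4.8 kcal/mol over 357 steps computed alike; eight of ten lie between +3.5 kcal/mol and +6.6 kcal/mol; this step lies inside that span. Add the class's median to a barrier at B3LYP-D3(BJ)/def2-SVP: in eight of ten or more of these steps the sum lay within 1.8 kcal/mol of the barrier at ωB97M-V/def2-TZVP; on a next step of the class allow for as much. For this step the sum is 15.6 kcal/mol and the barrier at ωB97M-V/def2-TZVP 15.7 kcal/mol: 0.1 kcal/mol apart, within the allowance.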